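Look at the reactant with me, `C[C@H]1[C@H:3](C)[NH+:5]1[O-:6]`, and put yourself in the place of somebody who has only the drawing. The forecaster thought at once of a three-membered ring that should open readily. In that ring N5 carries a hydrogen, H5, and a negatively charged oxygen, O6. The product is `CCC(C)N=O`, an open chain with a nitroso group. With the labels in place the step is `C[C@H]1[C@H:3](C)[NH+:5]1[O-:6]>>CC([CH2:3]C)[N:5]=[O:6]`. What has to happen? C3-H5 forms, N5-H5 breaks and C3-N5 breaks.

How did the forecaster go on from there? It reasoned that the hydrogen would have to bridge C3 and N5 while these two atoms are pulling apart. The forecaster judged this an awkward arrangement, and it expected the ring bond to be stretched a good way before the new bond to carbon could amount to much. The C3-N5 distance at the saddle point should therefore be well beyond a normal bond length, and the C3-H5 distance was expected to be still rather long. For the barrier, the forecaster argued that the reactant is already a high-energy species with separated charges. The climb from it should then be moderate in the forecaster's view. As for the place of the saddle point on the path, the forecaster reasoned that the bond breaking would be advanced and the new bond only partly made. It thought the step would release much energy, and from these two thoughts it concluded that the transition state would be late, but it was mistaken to lean on a large energy release, which by Hammond's postulate points to an early transition state.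

Now to the optimised structures, geometry to begin with. The ring bond starts with C3-N5 at 1.49 Å at the reactant end of the path. How long is it at the saddle point? There the calculation finds C3-N5 at 2.15 Å at the transition state. On this distance, the forecast of 2.00 Å for C3-N5 was 0.15 Å too short, which counts as a hit.

Next comes the hydrogen. It starts on nitrogen, with N5-H5 at 1.04 Å at the reactant end of the path, and the saddle point has N5-H5 at 1.21 Å at the transition state. Where does it stand with respect to carbon? The same structure shows C3-H5 at 1.60 Å. The forecast of 1.45 Å for C3-H5 was 0.15 Å too short, which counts as a hit. For scale, the finished bond has C3-H5 at 1.10 Å at the product end of the path.

What moves in the imaginary mode? The saddle point has a single imaginary frequency of 1134i cm-1. Within that mode, C3-H5 makes up 69% of the stretching of the three forming and breaking bonds in the imaginary mode, and N5-H5 makes up 31% of the stretching of the three forming and breaking bonds in the imaginary mode. For the ring bond, C3-N5 makes up 0% of the stretching of the three forming and breaking bonds in the imaginary mode.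

You now want the height of the climb, and for that you need a convention: the level is ωB97M-V/def2-TZVP//B3LYP-D3(BJ)/def2-SVP in the gas phase and the energies are given in electronic energy, unless something else is named; a barrier is counted from the minimum at the reactant end of the path. On the fixed geometries you can try several methods. With the saddle point and the minima on both sides kept as optimised at B3LYP-D3(BJ)/def2-SVP, the barrier in electronic energy above the minimum at the reactant end of the path in the gas phase comes to 16.2 kcal/mol at B3LYP-D3(BJ)/def2-SVP, 27.7 kcal/mol at M06-2X/def2-TZVP and 25.3 kcal/mol at ωB97M-V/def2-TZVP. The value to hold against the drawing-board estimate is a 25.3 kcal/mol barrier in electronic energy above the minimum at the reactant end of the path at ωB97M-V/def2-TZVP//B3LYP-D3(BJ)/def2-SVP in the gas phase. For the barrier, then, the blind forecast of 31.0 kcal/mol for the barrier in electronic energy above the minimum at the reactant end of the path at ωB97M-V/def2-TZVP//B3LYP-D3(BJ)/def2-SVP in the gas phase was 5.7 kcal/mol too high. Beyond the saddle point the step ends with a reaction energy of -25.2 kcal/mol in electronic energy between the minima at the two ends of the path at ωB97M-V/def2-TZVP//B3LYP-D3(BJ)/def2-SVP in the gas phase.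

One question remains: how far has each bond come at the top? A word on the measure: bond orders are Wiberg bond orders in the IAO basis and charges are IAO charges, at B3LYP-D3(BJ)/def2-SVP. Take the three bonds in turn. C3-N5 has covered 63% of the way to its product bond order at the transition state. N5-H5 has covered 29% of the way to its product bond order, and C3-H5 has covered 27% of the way to its product bond order. The bond to oxygen takes part as well, with a bond order of 1.59 for N5-O6. Does the path have a stop between these events? In the calculation, the path runs in two stages through a single transition state, with no minimum between them. As a single figure for the three bonds, on average the three forming and breaking bonds stand at 40% of their change in bond order at the transition state. And where on the path does that put the top? The blind forecast that the transition state would be late does not hold: the saddle point is early.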